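At the reactant end of the path stand two partners, `CC(=O)/[CH:2]=[N+:1](\C)[CH2-:4]` and `C[C:6](C=O)=[CH2:5]`, and the step as drawn joins them into `CC(=O)[C@H:2]1[N:1](C)[CH2:4][CH2:5][C@@:6]1(C)C=O`. Take the first partner atom by atom. N1 carries a methyl group and a formal positive charge. It is joined by a double bond to C2, which bears the acetyl group, and by a single bond to C4, a methylene end with a formal negative charge. In the second partner, C5 is a methylene end joined by a double bond to C6, and C6 bears a methyl group and the formyl group.

The drawn product carries neither formal charge and holds a five-membered ring with one nitrogen atom. Reading round that ring gives N1, C2, C6, C5 and C4. Two bonds form: C2-C6 and C4-C5. C6-C5 drops to a single bond, and so does N1-C2. C6 then has four carbon neighbours, and C2 keeps its acetyl group and its hydrogen atom.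

As drawn, from left to right, this step is a 1,3-dipolar cycloaddition of an azomethine ylide to an alkene.

The transition state of this path has the endo shape, with the formyl group as the reference group on the alkene. What the drawing leaves open is the course of the step between its two ends, and the discussion here rests on a single computed path for this pair of partners.

The setting, unless another is named: electronic energy, B3LYP-D3(BJ)/def2-SVP, the gas phase, with a barrier measured from the complex of the two partners. The bond orders are of Wiberg's kind, in the IAO basis and the charges are IAO charges.

Where on the path does the transition state lie? The transition state comes at 15% of the stretch of the path in which the bonds change. And how far have the forming bonds come there, by bond order? The two forming bonds have made 16% of their change in bond order at the transition state, on average: by that measure (under 40% early, over 60% late) it is early; where it lies on the way, in per cent of the stretch, is another measure.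

The distances to inspect are those between C2 and C6 and between C4 and C5. 15% into the stretch of the path in which the bonds change, the electronic energy at B3LYP-D3(BJ)/def2-SVP in the gas phase stands at 1.2 kcal/mol above the complex of the two partners; C2-C6 is 2.80 Å long (bond order 0.10), C4-C5 is 2.30 Å long (0.29).

How high is the barrier? The calculation gives a barrier that comes to 1.2 kcal/mol in electronic energy above the complex of the two partners at B3LYP-D3(BJ)/def2-SVP in the gas phase. Beside it stands a barrier that comes to 3.3 kcal/mol in electronic energy above the complex of the two partners at ωB97M-V/def2-TZVP//B3LYP-D3(BJ)/def2-SVP in the gas phase.

The next matter concerns C2-C6 and C4-C5. Do these two bonds change together or one after the other? Along the path C2-C6 lags behind C4-C5. Each bond has its own midpoint on the path: C4-C5 is half changed at 28% of the stretch of the path in which the bonds change, and C2-C6 is half changed at 71% of that stretch. The path runs in one stage.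

The pair to inspect next is C2 and C6, with C4 and C5 beside it. 99% into the stretch of the path in which the bonds change, the electronic energy at B3LYP-D3(BJ)/def2-SVP in the gas phase stands at 26.6 kcal/mol below the complex of the two partners; C2-C6 is 1.78 Å long (bond order 0.78), C4-C5 is 1.55 Å long (0.98).

At 99% of that stretch the path is not yet at its end: the energy there lies 5.7 kcal/mol above the minimum at the product end of the path. For the step, the calculation finds a reaction energy that comes to -32.3 kcal/mol in electronic energy between the minima at the two ends of the path at B3LYP-D3(BJ)/def2-SVP in the gas phase. This step's reaction energy is better taken from ωB97M-V/def2-TZVP, which on the same geometries gives -42.9 kcal/mol.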